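Student: The same aldehyde and the same enol ether can give two different products; which bonds change in each case, and how high is each barrier?

Look at the drawn structures. The aldehyde partner is `[H]/N=C(/N)[CH:8]=[O:7]`: C8 bears a hydrogen, the double bond to O7, and an amidine carbon as its neighbour. The enol ether is `C=[C:2](C)[O:4]C`: C2 carries the methoxy oxygen O4, a methyl group and a terminal methylene group.

In channel 2 the whole reaction is `[H]/N=C(/N)[CH:8]=[O:7].C=[C:2](C)[O:4]C>>[H]/N=C(/N)[CH:8]([O:7][C:2](=C)C)[O:4]C`. O4-C8 forms, C2-O7 forms, C2-O4 breaks, and C8-O7 drops to a single bond. The reacting atoms form a ring of four atoms at the transition state, and the product is one molecule.

In channel 1 the reaction is `[H]/N=C(/N)[CH:8]=[O:7].C=[C:2]([O:4]C)[CH3:9]>>[H]/N=C(/N)[CH:8]([OH:7])[O:4]C.C=[C:2]=[CH2:9]`. The methyl group on C2 takes part, with its carbon C9 and hydrogen H9. O4-C8 forms, H9-O7 forms, C9-H9 breaks, C2-O4 breaks, C8-O7 drops to a single bond, and C9-C2 rises to a double bond. The ring at the transition state has six atoms, and the products are `[H]/N=C(/N)C(O)OC` and `C=C=C`.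

What would one expect from the structures alone? The forecaster reasoned that a ring of six atoms should be a comfortable arrangement for shifting three electron pairs. It thought that the cumulated double bonds of the product would make this barrier high. The forecaster argued that the ring of four atoms would suffer from poor overlap, and it reasoned that the carbonyl oxygen should be a weak nucleophile toward a carbon that would not want one. The forecaster expected that channel 1 would have the lower barrier, by a clear margin.

A convention before any energy: energies are given in electronic energy at B3LYP-D3/TZVP in the gas phase, unless something else is named, and a barrier is counted from the separate reactants, each as the data set optimised it on its own. The energies are the RGD1 data set's own, at B3LYP-D3/TZVP; the set assigned each saddle point to its reaction with a trained classifier and reports no path followed from any of them at a DFT level; bond orders and charges are ours, at B3LYP-D3(BJ)/def2-SVP on the data set's geometries. On which barrier lies below: the blind forecast that channel 1 would have the lower barrier does not hold: the barrier in electronic energy at B3LYP-D3/TZVP in the gas phase (above the separate reactants, each as the data set optimised it on its own) on channel 2, 52.5 kcal/mol, is lower than that on channel 1, 60.7 kcal/mol. As for the size of the gap, the blind forecast of 8.0 kcal/mol for the gap by which channel 1 would lie below the other, both barriers taken in electronic energy at B3LYP-D3/TZVP in the gas phase (above the separate reactants, each as the data set optimised it on its own), came out 16.2 kcal/mol too large.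

Now the two saddle points. On what bond order means here: bond orders are Wiberg bond orders in the IAO basis, at B3LYP-D3(BJ)/def2-SVP on the data set's geometries. The optimised structure of the four-atom ring has 1.53 Å for O4-C8 and 1.92 Å for C2-O7 and 1.77 Å for C2-O4 at the transition state of channel 2. On how far the two bonds at C2 have come: C2-O7 has made 42% of its change in bond order, and C2-O4 has made 52% of its change in bond order. At the transition state of channel 2, O4-C8 is further along than C2-O7.

The six-atom ring shows 1.56 Å for O4-C8 and 1.32 Å for H9-O7 and 1.31 Å for C9-H9 and 1.94 Å for C2-O4 at the transition state of channel 1. For the hydrogen and its two partners, H9-O7 has made 43% of its change in bond order, and C9-H9 has made 48% of its change in bond order. For the methoxy oxygen leaving C2, C2-O4 has made 63% of its change in bond order. At the transition state of channel 1, H9-O7 is less advanced than O4-C8, and C2-O4 is further along than H9-O7 at the transition state of channel 1.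

Set side by side, the two channels are about the same in the O4-C8 distance and the share of its change in bond order that O4-C8 has made, all at the transition state. The transition state is central in both channels. The product sides differ: the reaction energy in electronic energy at B3LYP-D3/TZVP in the gas phase (between the molecules of the two sides, each as the data set optimised it on its own) on channel 2, -11.9 kcal/mol, is lower than that on channel 1, 16.2 kcal/mol.

The verdict, then: channel 2 has the lower barrier of the two channels told here, and the barrier in electronic energy at B3LYP-D3/TZVP in the gas phase (above the separate reactants, each as the data set optimised it on its own) of channel 2 lies 8.2 kcal/mol below that of channel 1.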